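`[C:6](=[NH:7])=[CH2:9].O=[CH:1][NH2:3]`

Let us take the bonds as they are drawn. Two bonds have to be made: C9-C1 forms and C6-N3 forms. One bond has to go: N3-C1 breaks. You can read all three off the labelled reaction, `[C:6](=[NH:7])=[CH2:9].O=[CH:1][NH2:3]>>[H]/[N:7]=[C:6](/[CH2:9][CH:1]=O)[NH2:3]`.

Look at the two partners. The molecule `[C:6](=[NH:7])=[CH2:9]` carries a methylene end, C9, joined to C6, and C6 in turn is joined to the imine nitrogen N7. The molecule `O=[CH:1][NH2:3]` is an amide: the formyl carbon C1 bears an oxygen, a hydrogen and the amino nitrogen N3. In the product `[H]/[N:7]=[C:6](/[CH2:9][CH:1]=O)[NH2:3]` the amino group stands on C6 and the formyl group stands on C9. What does that mean for the amide? It is cut at N3-C1, and its two parts end up on neighbouring carbons.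

Which atoms form the ring at the transition state? C9, C6, N3 and C1, four atoms. N7 is outside it.

Now the questions to carry along. How high is the climb? Where on the path does the transition state lie? And do the three bonds change at one moment or in a sequence?

Two conventions are needed on the way. For the energies, the level is B3LYP-D3(BJ)/def2-SVP in the gas phase and the energies are given in electronic energy, unless something else is named; a barrier is counted from the complex of the two partners. For the bonds, by bond order is meant the Wiberg bond order in the IAO basis.

Start at the reactant end and keep your eye on the two gaps that must close and on the amide bond. There, 2% into the stretch of the path in which the bonds change, the electronic energy at B3LYP-D3(BJ)/def2-SVP in the gas phase stands at 24.0 kcal/mol above the complex of the two partners; C9-C1 is 2.79 Å long (bond order 0.01), C6-N3 is 2.30 Å long (0.07), N3-C1 is 1.37 Å long (1.17).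

What do you look at next? The top of the path. The saddle point stands at a barrier of 54.9 kcal/mol in electronic energy above the complex of the two partners at B3LYP-D3(BJ)/def2-SVP in the gas phase. A second level on the same geometry gives a barrier of 54.3 kcal/mol in electronic energy above the complex of the two partners at ωB97M-V/def2-TZVP//B3LYP-D3(BJ)/def2-SVP in the gas phase.

Where does this top lie? In the calculation, the transition state lies at 39% of the stretch of the path in which the bonds change. By another yardstick, judged by how far the bond changes have come, the transition state is central.

Now the sequence. You have two new bonds, one at each end of the amide bond. Which of them moves at what point? As for the two new bonds, along the path C6-N3 changes before C9-C1. To put places on that, C6-N3 is half changed at 29% of the stretch of the path in which the bonds change, and C9-C1 is half changed at 52% of that stretch.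

And the amide bond itself, how does it stand against the new bond to the same nitrogen? Here along the path N3-C1 lags behind C6-N3. Its own mark is this: N3-C1 is half changed at 49% of the stretch of the path in which the bonds change.

Does the path pause anywhere between these events? By the computed profile, the path has a single stage.

Finally go to the product end and check the same three distances again, the two that were gaps and the one that was the amide bond. At that end, 100% into the stretch of the path in which the bonds change, the electronic energy at B3LYP-D3(BJ)/def2-SVP in the gas phase stands at 1.1 kcal/mol above the complex of the two partners; C9-C1 is 1.54 Å long (bond order 0.95), C6-N3 is 1.41 Å long (1.10), N3-C1 is 2.47 Å long (0.04).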